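`N#Cc1ccc([C:3]2=[C:4](Cl)[CH2:5][C:9](=[O:8])[CH2:1]2)cc1`

On the left of the drawing, the carbonyl carbon C9 is flanked by two methylene carbons, C1 and C5; C5 is attached to C4, which bears chlorine, and C1 is attached to C3, which bears a benzene ring with a cyano group at its para position: `N#Cc1ccc([C:3]2=[C:4](Cl)[CH2:5][C:9](=[O:8])[CH2:1]2)cc1>>N#Cc1ccc([C:3]([C:4](Cl)=[CH2:5])=[CH2:1])cc1.[C-:9]#[O+:8]`. The step drawn here, read from left to right, is a cheletropic loss of carbon monoxide from a cyclic ketone to a diene.

The starting material is a cyclic ketone, a ring of five carbons that holds one carbon-carbon double bond and one carbonyl group. That ring double bond joins C3 and C4, and the carbonyl group is C9 with its oxygen O8. On the right stand two separate molecules. One is an open-chain diene, a row of four carbons running C1, C3, C4, C5, with a methylene end at C1 and another at C5, the cyanophenyl group on C3 and chlorine on C4. The other is carbon monoxide, made up of C9 and O8, drawn with a formal negative charge on C9 and a formal positive charge on O8.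

Two bonds break, C5-C9 and C1-C9, and they are the two links that held C9 in the ring. No new bond appears between atoms that were apart on the left. The remaining changes in the drawing lie between atoms already joined. C5-C4 rises to a double bond. C3-C1 rises to a double bond. C4-C3 drops to a single bond. C9-O8, a double bond in the ketone, rises to a triple bond.

One set of geometries, optimised at B3LYP-D3(BJ)/def2-SVP, serves both levels; reaction energies are differences between the separate, relaxed molecules of the two sides; all energies are electronic energies in the gas phase. This step's reaction energy is 32.5 kcal/mol at B3LYP-D3(BJ)/def2-SVP and 25.6 kcal/mol at B3LYP-D3(BJ)/def2-TZVP, a shift of -6.9 kcal/mol. Among the 454 steps counted for this class, the same change of level shifts the reaction energy by -6.3 kcal/mol in the median, by -6.9 kcal/mol to -5.6 kcal/mol in eight of ten; this step is among those counted and lies at the lower end of that span. On a further step of the class, take 6.3 kcal/mol off its reaction energy at B3LYP-D3(BJ)/def2-SVP to estimate the one at B3LYP-D3(BJ)/def2-TZVP, give or take 0.7 kcal/mol, as far as that span reaches from the median; the margin tells how well the one level can stand in for the other in this class, not how accurate either is. For this step the rule yields 32.5 kcal/mol less 6.3 kcal/mol, that is 26.2 kcal/mol; the calculation at B3LYP-D3(BJ)/def2-TZVP has 25.6 kcal/mol, a gap of 0.6 kcal/mol, inside the margin.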